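In `[CH:2]#[N+:7][NH-:1]` three atoms form a chain. N7 stands in the middle with a formal positive charge and is triply bonded to C2, which carries a hydrogen. N1, at the other end of the chain, carries a hydrogen and a formal negative charge. In `c1coc([C:8]#[CH:9])c1` a triple bond joins C8 and C9. C8 carries the furan ring and C9 carries a hydrogen.

How can these two molecules join? Each end of the chain can meet either alkyne carbon, and a ring of five atoms closes either way. On the path named substituted carbon at carbon, `[CH:2]#[N+:7][NH-:1].c1coc([C:8]#[CH:9])c1>>c1coc(-[c:8]2[cH:2][n:7][nH:1][cH:9]2)c1`, C2-C8 and N1-C9 form. On the path named substituted carbon at nitrogen, `[CH:2]#[N+:7][NH-:1].c1coc([C:8]#[CH:9])c1>>c1coc(-[c:8]2[nH:1][n:7][cH:2][cH:9]2)c1`, C2-C9 and N1-C8 form. The two products differ in where the furan ring sits on the new ring.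

Which pairing should come with the lower barrier? The forecaster reasoned that C2 would be the electrophilic end of the chain and N1 the nucleophilic end. It reasoned that the furan ring would push electron density onto C9, which would make C9 the nucleophilic end of the alkyne. The forecaster expected that pairing C2 with C9 and N1 with C8 would be the best orbital match, and it thought that C8 with its ring would also be better placed at the slim nitrogen end. The forecaster expected that the substituted carbon at nitrogen path would have the lower barrier.

Energies are given in electronic energy at ωB97M-V/def2-TZVP//B3LYP-D3(BJ)/def2-SVP in the gas phase and a barrier is counted from the separated molecules, unless something else is named. The blind forecast that the substituted carbon at nitrogen path would have the lower barrier does not hold: the barrier in electronic energy above the separated molecules at ωB97M-V/def2-TZVP//B3LYP-D3(BJ)/def2-SVP in the gas phase on the substituted carbon at carbon path, 7.5 kcal/mol, and that on the substituted carbon at nitrogen path, 7.8 kcal/mol, are about the same.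

What do the two saddle points look like? Each has the reacting atoms in a ring of five atoms. The changing bonds can be followed by their lengths and by their bond orders: bond orders are Wiberg bond orders in the IAO basis, at B3LYP-D3(BJ)/def2-SVP. The substituted carbon at carbon path has C2-C8 at 2.38 Å and N1-C9 at 2.38 Å at the transition state of the substituted carbon at carbon path, and N1-C9 and C2-C8 are about equally far along at the transition state of the substituted carbon at carbon path. The substituted carbon at nitrogen path has C2-C9 at 2.34 Å and N1-C8 at 2.45 Å at the transition state of the substituted carbon at nitrogen path, and C2-C9 and N1-C8 are about equally far along at the transition state of the substituted carbon at nitrogen path.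

Where does each saddle point lie along its path? The transition state is early in both paths. The mean share of their change in bond order that the two forming bonds have made at the transition state of the substituted carbon at carbon path, 16%, and that at the transition state of the substituted carbon at nitrogen path, 15%, are about the same.

With both structures in hand, the two barriers can be set side by side: the barrier in electronic energy above the separated molecules at ωB97M-V/def2-TZVP//B3LYP-D3(BJ)/def2-SVP in the gas phase of the substituted carbon at nitrogen path and that of the substituted carbon at carbon path lie 0.3 kcal/mol apart, which counts as about the same. On the choice between the two, the substituted carbon at carbon path and the substituted carbon at nitrogen path lie too close to name a winner.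

What differs between the two saddle points? The balance between the two forming bonds is the question here, and the synchronicity at the transition state of the substituted carbon at nitrogen path, 0.90, is smaller than that at the transition state of the substituted carbon at carbon path, 0.99.

At the product end of both paths, the reaction energy in electronic energy between the separate, relaxed molecules of the two sides at ωB97M-V/def2-TZVP//B3LYP-D3(BJ)/def2-SVP in the gas phase on the substituted carbon at carbon path, -112.8 kcal/mol, and that on the substituted carbon at nitrogen path, -113.4 kcal/mol, are about the same.

There is a second pair of barriers to set beside the first: the barrier in electronic energy above the separated molecules at B3LYP-D3(BJ)/def2-SVP in the gas phase on the substituted carbon at carbon path, 4.8 kcal/mol, and that on the substituted carbon at nitrogen path, 4.7 kcal/mol, are about the same.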